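The 3-furyl member: `CC(C)/[CH:2]=[S+:4]/[O-:1].C[C:3](c1ccoc1)=[CH2:7]>>CC(C)[C@@H:2]1[S:4][O:1][C@@:3](C)(c2ccoc2)[CH2:7]1`

The ethyl member: `CC(C)/[CH:2]=[S+:4]/[O-:1].CC[C:3](C)=[CH2:7]>>CC[C@@:3]1(C)[O:1][S:4][C@H:2](C(C)C)[CH2:7]1`

Read from left to right, both reactions drawn here are of one class: each is a 1,3-dipolar cycloaddition of a sulfine (a thiocarbonyl oxide) to an alkene.

Same in both: the sulfine. It has an isopropyl group on C2, C2 double-bonded to S4, and O1 on S4; S4 carries the formal plus charge, O1 the formal minus. Same too on the alkene side: a terminal methylene carbon C7 double-bonded to C3, and a methyl group on C3. Bond changes, alike for the two reactions: C2-C7 forms and O1-C3 forms. C2-S4 drops to a single bond, and C7-C3 drops to a single bond. Nothing breaks in the drawing: S4 and O1 stay joined, and the product carries no formal charges. Now the one change. The other group on C3 is a 3-furyl group in the 3-furyl member and an ethyl group in the ethyl member. Note for later: this group sits directly on C3, an atom that gains a bond to O1. The furan ring has four carbons and one oxygen and is joined to C3 through a ring carbon; the ethyl group is a chain of two carbons joined through its methylene. Products: each is a saturated ring of five atoms, running O1, S4, C2, C7, C3, with the isopropyl group on C2, and the methyl group and the member's own group on C3.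

Either member's barrier starts from the separated molecules; which barrier is the lower is said only for gaps over 1.0 kcal/mol; no structure is optimised anew in the solvent model: the geometries are the gas-phase ones; the kind of energy and the level stay the same throughout: electronic energy, at B3LYP-D3(BJ)/def2-SVP.

The 3-furyl member comes to a barrier of 6.4 kcal/mol in the gas phase, the ethyl member to one of 6.5 kcal/mol; at 0.1 kcal/mol apart the two are too close to call.

In a conductor-like polarizable continuum model of acetonitrile, the 3-furyl member has a barrier of 6.9 kcal/mol and the ethyl member one of 8.1 kcal/mol; the 3-furyl member's is the lower by 1.2 kcal/mol.

Between the gas phase and the conductor-like model of acetonitrile the two barriers move by +0.5 kcal/mol (the 3-furyl member) and +1.6 kcal/mol (the ethyl member); with its sign, as the ethyl member's barrier less the 3-furyl member's, the gap reads +0.1 kcal/mol and then +1.2 kcal/mol: a move of 1.1 kcal/mol.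

Among 436 counted pairs that 356 reactions of the class form, a barrier's move has a median size of 2.2 kcal/mol, a gap's move one of 0.7 kcal/mol, and eight of ten gaps move by no more than 1.1 kcal/mol; the order that is called in the gas phase, in 297 pairs, stands in the conductor-like model of acetonitrile in 252, is turned round in none and is too close to call in 45; this pair is among those counted.

As for a further pair of this class, the gap in the gas phase carries over to the conductor-like model of acetonitrile as it is, within 1.1 kcal/mol in eight cases of ten; a single barrier is another matter: its median move, 2.2 kcal/mol, is at least twice the gap's, 0.7 kcal/mol; these numbers leave aside how near the continuum model comes to the truth.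

With 1.1 kcal/mol, the move of this pair's gap lies within the allowance of 1.1 kcal/mol; the order of the two is too close to call in the gas phase and called in the conductor-like model of acetonitrile, with the 3-furyl member the lower.

How often such an estimate holds was counted on some computed cases of the class; for further cases it may hold less often.

The def2-SVP basis is too small for the bonds of oxidised sulfur. Outside that comparison, on the same geometries, the more reliable ωB97M-V/def2-TZVP gives gas-phase barriers of 17.4 kcal/mol for the 3-furyl member and 16.9 kcal/mol for the ethyl member.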